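Trace the reaction `COC(=O)[N-:7][N+:9](C)=[CH2:3].C[C:1](C)=[CH2:5]>>COC(=O)[N:7]1[N:9](C)[CH2:3][CH2:5][C:1]1(C)C` from its reactant end to its product end, and say where its transition state lies and how high its barrier stands.

Two bonds have to be made: C3-C5 forms between the two methylene carbons, and N7-C1 forms between the negatively charged nitrogen and the alkene carbon that bears two methyl groups. Two double bonds are also given up as drawn: C3-N9 drops to a single bond, and C5-C1 drops to a single bond. The step drawn here, read from left to right, is a 1,3-dipolar cycloaddition of an azomethine imine to an alkene.

In `[CH2:3]=[N+:9](C)[N-:7]C(=O)OC` three atoms form the reacting chain. N7 is formally negative and bears the methoxycarbonyl group, N9 is formally positive and bears a methyl group, and C3 is a methylene end joined to N9 by a double bond. In `[CH2:5]=[C:1](C)C` C5 is a methylene end joined by a double bond to C1, and C1 bears two methyl groups. The new bonds tie the two ends of the chain to the two alkene carbons: C3 is joined to C5, and N7 is joined to C1. On the product side both nitrogens are neutral. The product `COC(=O)[N:7]1[N:9](C)[CH2:3][CH2:5][C:1]1(C)C` holds a five-membered ring with its two nitrogens side by side. C1 keeps its two methyl groups, N9 keeps its methyl group, and N7 keeps its methoxycarbonyl group.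

What follows is electronic energy at B3LYP-D3(BJ)/def2-SVP in the gas phase wherever nothing else is named, with each barrier counted from the complex of the two partners. By bond order is meant the Wiberg bond order in the IAO basis, by charge the IAO charge. The path has a single stage.

Where does the transition state lie? The transition state comes at 38% of the stretch of the path in which the bonds change. The atoms to watch there are C3, C5, N7 and C1: once 38% of the stretch of the path in which the bonds change lies behind, the electronic energy at B3LYP-D3(BJ)/def2-SVP in the gas phase has come to 8.0 kcal/mol above the complex of the two partners; C3-C5 measures 2.21 Å (bond order 0.36), N7-C1 measures 2.39 Å (0.21).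

How high is the barrier? The climb comes out as an 8.0 kcal/mol barrier in electronic energy above the complex of the two partners at B3LYP-D3(BJ)/def2-SVP in the gas phase. Beside it stands a 12.2 kcal/mol barrier in electronic energy above the complex of the two partners at ωB97M-V/def2-TZVP//B3LYP-D3(BJ)/def2-SVP in the gas phase.

Is the transition state early or late by bond order? The two forming bonds have made 29% of their change in bond order at the transition state, on average: by that measure (under 40% early, over 60% late) it is early; where it lies on the way, in per cent of the stretch, is another measure.

The next point to read lies on C3-C5 and N7-C1: once 75% of the stretch of the path in which the bonds change lies behind, the electronic energy at B3LYP-D3(BJ)/def2-SVP in the gas phase has come to 12.0 kcal/mol below the complex of the two partners; C3-C5 measures 1.62 Å (bond order 0.91), N7-C1 measures 2.03 Å (0.59). The path goes on beyond the point at 75% of that stretch: the energy there is still 28.1 kcal/mol above the minimum at the product end of the path. The step has a -40.1 kcal/mol reaction energy in electronic energy between the minima at the two ends of the path at B3LYP-D3(BJ)/def2-SVP in the gas phase.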